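Student: How high is the barrier when the small ylide `[CH2:2]=[NH+:8][CH2-:6]` adds to the cyclopropanol `O[CH:1]1C[CH2:4]1`, and what does the saddle point look like?

Tutor: Let me begin with somebody who saw the structures alone. The forecaster reasoned that the carbanionic C6 would attack C1. It thought that the hydroxyl oxygen on C1 would stabilise positive character arising at that carbon. The forecaster pictured C4 taking on carbanion character and closing on the iminium-like C2. The C1-C6 contact was expected to be the more advanced of the two new bonds, though long for a bond. The ring bond C1-C4 was expected to be considerably stretched, beyond a normal single bond. On the energy, the forecaster argued that the three-membered ring should make C1-C4 cheaper to stretch, but that breaking a carbon-carbon single bond should cost more than adding the same ylide to an alkene. The forecaster judged that bond making and bond breaking would both stand near the middle of their change, so it guessed a central transition state.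

Now the structures themselves. The whole step is `[CH2:2]=[NH+:8][CH2-:6].O[CH:1]1C[CH2:4]1>>O[CH:1]1C[CH2:4][CH2:2][NH:8][CH2:6]1`. The three atoms C2, N8 and C6 of the ylide meet the two ring carbons C1 and C4, so the reacting atoms make a ring of five. Between reactants and product, C1-C6 forms, C2-C4 forms and C1-C4 breaks, and the product `OC1CCCNC1` is a single six-membered ring.

For the geometry of the saddle point the calculation gives C1-C6 at 2.44 Å and C2-C4 at 2.67 Å and C1-C4 at 2.08 Å at the transition state. To weigh the bonds we need a measure: by bond order is meant the Wiberg bond order in the IAO basis, by charge the IAO charge, at B3LYP-D3(BJ)/def2-SVP on the data set's geometries. On the breaking ring bond, C1-C4 stands at 47% of its change in bond order at the transition state. On the two new bonds, C1-C6 stands at 32% of its change in bond order, and C2-C4 stands at 29% of its change in bond order. Set side by side, C1-C6 and C2-C4 are about equally far along at the transition state. For the three bonds as a group, on average the three forming and breaking bonds stand at 36% of their change in bond order at the transition state. The calculation also finds a synchronicity of 0.85 at the transition state. The two carbon-nitrogen bonds of the ylide show a C6-N8 bond order of 1.33 at the transition state and a C2-N8 bond order of 1.28.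

Then the energies, with a word on convention: what follows is electronic energy at B3LYP-D3/TZVP in the gas phase wherever nothing else is named, with each barrier counted from the separate reactants, each as the data set optimised it on its own. The RGD1 data set gives the energies, at B3LYP-D3/TZVP; ours, on the set's geometries, are the bond orders and charges, at B3LYP-D3(BJ)/def2-SVP; the set assigned the saddle point to this reaction with a trained classifier, and it reports no path followed from it at a DFT level. For your question about the height, the calculation gives a barrier in electronic energy at B3LYP-D3/TZVP in the gas phase (above the separate reactants, each as the data set optimised it on its own) that comes to 43.0 kcal/mol. For the two sides it gives a -77.5 kcal/mol reaction energy in electronic energy at B3LYP-D3/TZVP in the gas phase (between the molecules of the two sides, each as the data set optimised it on its own). The way back from the piperidine ring has a 120.6 kcal/mol reverse barrier in electronic energy at B3LYP-D3/TZVP in the gas phase (above the product as the data set optimised it on its own).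

That leaves the verdicts, item by item. On the height: the blind forecast of 32.0 kcal/mol for the barrier in electronic energy at B3LYP-D3/TZVP in the gas phase (above the separate reactants, each as the data set optimised it on its own) came out 11.0 kcal/mol too low. On the new bond at the carbon that bears the hydroxyl group: the blind forecast of 2.15 Å for C1-C6 at the transition state came out 0.29 Å too short. On the ring bond: the forecast of 2.10 Å for C1-C4 came out 0.02 Å too long, which counts as a hit. On the place of the saddle point: the blind forecast that the transition state would be central does not hold: the transition state is early.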